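Two bonds have to be made between `C[C:1]#[N+:4][O-:9]` and `COC(=O)[C:3](F)=[CH2:6]`, and nothing has to be broken outright. C1 and O9 are the two ends of the one molecule; C3 and C6 are the two ends of the double bond in the other. C3 carries the fluorine and the ester group, and C6 is a methylene end. The triple bond between C1 and N4 becomes a double bond, and C3-C6 drops to a single bond.

The drawing leaves open who pairs with whom. On the substituted carbon at carbon path, C1-C3 forms and O9-C6 forms: `C[C:1]#[N+:4][O-:9].COC(=O)[C:3](F)=[CH2:6]>>COC(=O)[C@:3]1(F)[C:1](C)=[N:4][O:9][CH2:6]1`. On the substituted carbon at oxygen path, C1-C6 forms and O9-C3 forms: `C[C:1]#[N+:4][O-:9].COC(=O)[C:3](F)=[CH2:6]>>COC(=O)[C@@:3]1(F)[O:9][N:4]=[C:1](C)[CH2:6]1`. Each product holds a ring of five atoms, made of C1, N4, O9, C3 and C6. In the one product C3 is bonded to C1, in the other to O9.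

What has to be known? How far have the new bonds come at each transition state, how high is each barrier, and what sets the two transition states apart? The drawings answer none of these.

In both transition states the reacting atoms form a ring of five atoms, and in both the ester carbonyl group is s-cis to the reacting C3-C6 double bond. Any claim about progress needs a yardstick: charges are IAO charges and bond orders are Wiberg bond orders in the IAO basis, at B3LYP-D3(BJ)/def2-SVP. Take the substituted carbon at carbon path and ask how much of the new bonding is in place. In the optimised structure, the two forming bonds have made 31% of their change in bond order on average at the transition state of the substituted carbon at carbon path. Now the same question for the substituted carbon at oxygen path, with C1-C6 and O9-C3 as the new bonds. There the calculation finds that the two forming bonds have made 24% of their change in bond order on average at the transition state of the substituted carbon at oxygen path.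

Those shares say how far, and a sceptic still has to ask how high. Energies need a convention: the level is ωB97M-V/def2-TZVP//B3LYP-D3(BJ)/def2-SVP in the gas phase and the energies are given in electronic energy, unless something else is named; a barrier is counted from the separated molecules. Setting the two paths side by side, from the substituted carbon at carbon path to the substituted carbon at oxygen path the barrier in electronic energy above the separated molecules at ωB97M-V/def2-TZVP//B3LYP-D3(BJ)/def2-SVP in the gas phase goes down by 2.0 kcal/mol, from 13.8 kcal/mol to 11.8 kcal/mol. With both barriers in hand, the substituted carbon at oxygen path is favoured over the substituted carbon at carbon path, of the paths computed.

A barrier is one question and the end of the path another. What do the two products come to? The reaction energy in electronic energy between the separate, relaxed molecules of the two sides at ωB97M-V/def2-TZVP//B3LYP-D3(BJ)/def2-SVP in the gas phase on the substituted carbon at oxygen path, -54.5 kcal/mol, is lower than that on the substituted carbon at carbon path, -45.6 kcal/mol.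

Next, the transition states themselves. Where do they stand on the path? The transition state is early in both paths. Do the new bonds keep pace with each other? The synchronicity at the transition state of the substituted carbon at oxygen path, 0.70, is smaller than that at the transition state of the substituted carbon at carbon path, 0.97. Which bond stands further on where the carbon pairs with carbon? O9-C6 and C1-C3 are about equally far along at the transition state of the substituted carbon at carbon path.

And the charges on the reacting atoms? C1 makes a new carbon-carbon bond on both paths. The charge on C1 at the transition state of the substituted carbon at carbon path, 0.06 e, and that at the transition state of the substituted carbon at oxygen path, 0.05 e, are about the same. The carbon with the fluorine shows a charge of 0.19 e on C3 at the transition state of the substituted carbon at carbon path, against a charge of 0.26 e on C3 at the transition state of the substituted carbon at oxygen path. The methylene end shows a charge of -0.25 e on C6 at the transition state of the substituted carbon at carbon path, against a charge of -0.33 e on C6 at the transition state of the substituted carbon at oxygen path. The remaining end carries a charge of -0.30 e on O9 at the transition state of the substituted carbon at carbon path, against a charge of -0.32 e on O9 at the transition state of the substituted carbon at oxygen path.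

One further pair of barriers remains to be seen: the barrier in electronic energy above the separated molecules at B3LYP-D3(BJ)/def2-SVP in the gas phase on the substituted carbon at carbon path, 9.7 kcal/mol, is higher than that on the substituted carbon at oxygen path, 6.9 kcal/mol.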